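When these two molecules join, how evenly do the two new carbon-carbon bonds share the work at the transition state? Here is the step as drawn: `CN(C)/[CH:2]=[CH:5]/[CH:1]=[CH2:4].C/[CH:6]=[CH:3]\[N+](=O)[O-]>>CN(C)[C@H:2]1[CH:5]=[CH:1][CH2:4][C@@H:3]([N+](=O)[O-])[C@H:6]1C`. As drawn, from left to right, this step is a Diels-Alder reaction. Partner A is `[CH2:4]=[CH:1]/[CH:5]=[CH:2]/N(C)C`, which bears C1, C2, C4 and C5, and partner B is `C/[CH:6]=[CH:3]\[N+](=O)[O-]`, which bears C3 and C6.

Take the structures in hand before any number. In partner A, C4 is the bare methylene end of the chain, and C2 at the opposite end carries the dimethylamino group. In partner B, C3 carries the nitro group and C6 carries the methyl group. Now pair them up. Two bonds form, C4-C3 and C2-C6, and a six-membered carbon ring closes. What happens to the old bonds? C4-C1, C5-C2 and C3-C6 each drop to a single bond, and C1-C5 rises to a double bond. Look at the two ends as well: one new bond links a methylene carbon to the carbon with the nitro group, and the other links the carbon with the dimethylamino group to the carbon with the methyl group. Do two such different ends keep pace? Where does the transition state lie on the way to the ring? Which partner gives electrons, and what does the climb cost?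

Go to the saddle point. The reacting atoms form a ring of six atoms there, and the transition state is endo, with the nitro group as the reference group. The optimised structure has a single imaginary frequency of 485i cm-1 and C4-C3 at 2.08 Å and C2-C6 at 2.30 Å at the transition state. Compare the finished ring, with C4-C3 measuring 1.54 Å at the product end of the path and C2-C6 measuring 1.57 Å.

How far has each bond come? Bond orders are Wiberg bond orders in the IAO basis and charges are IAO charges, at B3LYP-D3(BJ)/def2-SVP. C4-C3 stands at 45% of its change in bond order at the transition state, and C2-C6 stands at 34% of its change in bond order. How even is the pair, then? The calculation arrives at a synchronicity of 0.87 at the transition state. As for the place on the path, this is an early transition state, and along the path the bonds change in one stage.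

Now you need energies. Unless something else is named, an energy here is an electronic energy with zero-point energy at PBE0-D3(BJ)/def2-TZVP on geometries from B3LYP-D3(BJ)/def2-SVP in the gas phase and a barrier is counted from the separated molecules. Which partner gives electrons? The gap from the HOMO of partner A to the LUMO of partner B at B3LYP-D3(BJ)/def2-SVP, 2.5 eV, is smaller than the gap from the HOMO of partner B to the LUMO of partner A at B3LYP-D3(BJ)/def2-SVP, 7.7 eV. The charges speak to the same question: partner A has given up 0.18 e of charge at the transition state, and partner B has taken up 0.18 e of charge at the transition state.

What does it cost to bend each partner into shape, and what pays that cost back? The 20.8 kcal/mol of electronic energy to distort partner A, the 15.0 kcal/mol of electronic energy to distort partner B and the electronic interaction energy of -22.6 kcal/mol between them add up to the barrier of 13.2 kcal/mol in electronic energy above the separated molecules at B3LYP-D3(BJ)/def2-SVP in the gas phase.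

So how high is the climb on the home convention? The calculation gives a barrier that comes to 17.1 kcal/mol above the separated molecules, in electronic energy with zero-point energy at PBE0-D3(BJ)/def2-TZVP//B3LYP-D3(BJ)/def2-SVP in the gas phase. And where does the step end? It ends with a -33.9 kcal/mol reaction energy between the separate, relaxed molecules of the two sides, in electronic energy with zero-point energy at PBE0-D3(BJ)/def2-TZVP//B3LYP-D3(BJ)/def2-SVP in the gas phase.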